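`c1ccc(O[C:7]([CH:6]=[C:10]=[O:9])=[O:5])cc1.C[CH:2]=[O:4]>>C[C@@H:2]1[O:5][C:7](Oc2ccccc2)=[CH:6][C:10](=[O:9])[O:4]1`

`Br[C:7]([CH:6]=[C:10]=[O:9])=[O:5].C[CH:2]=[O:4]>>C[C@H:2]1[O:5][C:7](Br)=[CH:6][C:10](=[O:9])[O:4]1`

Taken from left to right as drawn, each of the two reactions is a [4+2] cycloaddition of an alpha-oxoketene with a carbonyl compound to a 1,3-dioxin-4-one.

The phenoxy member and the bromo member have the same second reactant on the left-hand side, the aldehyde `C[CH:2]=[O:4]`, whose carbonyl carbon is C2 and whose carbonyl oxygen is O4. Both also share a reacting frame in the first reactant: C7 carries the doubly bonded oxygen O5 and is joined to C6, C6 is doubly bonded to C10, and C10 is doubly bonded to O9. On the left-hand side of the phenoxy member this reactant is `[O:9]=[C:10]=[CH:6][C:7](=[O:5])Oc1ccccc1`, and on that of the bromo member it is `[O:9]=[C:10]=[CH:6][C:7](=[O:5])Br`. The right-hand side of each reaction is one molecule, `C[C@H:2]1[O:4][C:10](=[O:9])[CH:6]=[C:7](Oc2ccccc2)[O:5]1` for the phenoxy member and `C[C@@H:2]1[O:4][C:10](=[O:9])[CH:6]=[C:7](Br)[O:5]1` for the bromo member, with a six-membered ring of the atoms C2, O5, C7, C6, C10 and O4. In both reactions, two bonds form that the left-hand side lacks: O5-C2 and C10-O4. As drawn, no pair of bonded atoms comes apart. O5-C7, C6-C10 and C2-O4 each drop to a single bond, and C7-C6 rises to a double bond. The one group changed is the substituent on C7: a phenoxy group, bound through its oxygen, in the phenoxy member, and a bromine atom in the bromo member. On both sides of each reaction it sits on C7, an atom whose bonds change. On the right-hand side C7 is a ring atom between O5 and C6, with the group outside the ring.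

Only the medium changes; the reaction energies stay electronic and at B3LYP-D3(BJ)/def2-SVP; one definition serves both members: right-hand side less left-hand side, taken between the separate, relaxed molecules of the two sides; lower means further towards the negative; at 1.0 kcal/mol or less apart, two reaction energies are too close to call; the four numbers rest on the structures optimised in the gas phase.

For the reaction energy in the gas phase the calculation returns -22.0 kcal/mol for the phenoxy member and -22.0 kcal/mol for the bromo member; the two are the same to the tenth: too close to call.

In a conductor-like polarizable continuum model of acetonitrile the phenoxy member shows a reaction energy of -21.5 kcal/mol, the bromo member one of -20.3 kcal/mol; the phenoxy member's reaction energy is the lower of the two, by 1.2 kcal/mol.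

On paper, the bromo member's reaction forwards and the phenoxy member's backwards add up to an exchange, whose energy is the bromo member's reaction energy less the phenoxy member's.

On going from the gas phase to the conductor-like model of acetonitrile the reaction energy of the phenoxy member shifts by +0.5 kcal/mol, the one of the bromo member by +1.7 kcal/mol; the difference reads 0.0 kcal/mol in the gas phase and +1.2 kcal/mol in the conductor-like model of acetonitrile and so changes by 1.2 kcal/mol.

In this class, where 824 pairs of 468 reactions are counted, the median shift of a reaction energy is 1.7 kcal/mol in size, the median change of a difference 0.5 kcal/mol; eight in ten differences change by 1.1 kcal/mol or less; a lower member is named in the gas phase in 551 pairs; in the conductor-like model of acetonitrile that member stays lower in 502, gives way in 1, and the call is too close in 48; the pairs counted for the class include this pair.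

For a pair of the class that was not counted, take the difference as it stands in the gas phase and use that value in the conductor-like model of acetonitrile: eight pairs out of ten stay within 1.1 kcal/mol; of the 551 ranked pairs the ranking survives in 502; a difference changes by 0.5 kcal/mol in the median, a reaction energy on its own shifts by 1.7 kcal/mol: at least twice as much; whether the continuum model is right in itself, these counts do not say.

The rule, applied to this pair, misses by 1.2 kcal/mol, outside the 1.1 kcal/mol allowed; no ranking can be given in the gas phase; in the conductor-like model of acetonitrile the phenoxy member is the lower.

How often such an estimate holds was counted on some computed cases of the class; for further cases it may hold less often.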